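Question: for the loss of methane from `C/C(O)=N/C(N)O`, what did a forecast made from the structures alone say about barrier and transition state, and what does the calculation give?

The forecaster could see the drawn reactant, the two drawn products, the list of bonds that change, and the level and medium. It could see no length, no bond order and no energy. The labelled reaction is `NC(O)/N=[C:7](\[OH:5])[CH3:8]>>NC(O)N=[C:7]=[O:5].[CH4:8]`. In the reactant, C7 carries the methyl carbon C8 and the hydroxyl oxygen O5, and O5 carries H5. In the products, the former H5 sits on C8 in methane. Between these pictures C8-H5 forms, O5-H5 breaks and C8-C7 breaks. The atoms O5, H5, C8 and C7 make up a ring of four atoms at the saddle point.

The forecaster reasoned that a ring this small would bend the transfer of the hydrogen. It thought that a saturated methyl carbon could do nothing to stabilise the character building up on it while it takes the hydrogen. The forecaster argued that the substituent on nitrogen would change this only weakly. The barrier should therefore be very costly for a unimolecular step, in the forecaster's view. The forecaster expected C8-C7 to be stretched well beyond a normal single bond at the saddle point. It reasoned that the methyl carbon could accept the proton only once the proton had moved over a large share of its distance, so that O5-H5 should be strongly elongated too. The forecaster concluded that a carbon-carbon bond almost gone and a proton largely handed over would make the transition state late.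

Now the calculation, geometry before energy. The saddle point shows C8-H5 at 1.34 Å and O5-H5 at 1.34 Å and C8-C7 at 1.89 Å at the transition state. For what follows, by bond order is meant the Wiberg bond order in the IAO basis, by charge the IAO charge, at B3LYP-D3(BJ)/def2-SVP on the data set's geometries. In the four-membered ring the calculation gives C8-H5 with a bond order of 0.34 at the transition state, O5-H5 with a bond order of 0.27 and C8-C7 with a bond order of 0.50. The bond that remains between carbon and oxygen appears as C7-O5 with a bond order of 1.33. On how far each bond to hydrogen has come: C8-H5 stands at 35% of its change in bond order, and O5-H5 stands at 69% of its change in bond order. For the carbon-carbon bond, C8-C7 stands at 51% of its change in bond order. Over the set, the three forming and breaking bonds have made 51% of their change in bond order on average, and the calculation gives a synchronicity of 0.83 at the transition state. The charges on the two ends of the breaking carbon-carbon bond come out as C8 with a charge of -0.57 e at the transition state and C7 with a charge of 0.44 e.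

The question of height needs a convention: the level is B3LYP-D3/TZVP in the gas phase and the energies are given in electronic energy, unless something else is named; a barrier is counted from the reactant as the data set optimised it on its own. Bond orders and charges are ours, at B3LYP-D3(BJ)/def2-SVP on the geometries of the RGD1 data set; the energies are that set's own, at B3LYP-D3/TZVP; the set assigned the saddle point to this reaction with a trained classifier, and it reports no path followed from it at a DFT level. The calculation gives a barrier of 78.9 kcal/mol in electronic energy at B3LYP-D3/TZVP in the gas phase (above the reactant as the data set optimised it on its own). For the balance between the two sides it gives a reaction energy of -7.1 kcal/mol in electronic energy at B3LYP-D3/TZVP in the gas phase (between the molecules of the two sides, each as the data set optimised it on its own). The way back from methane and the isocyanate has an 86.0 kcal/mol reverse barrier in electronic energy at B3LYP-D3/TZVP in the gas phase (above the separate products, each as the data set optimised it on its own).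

The verdicts come item by item. On the height: the blind forecast of 78.0 kcal/mol for the barrier in electronic energy at B3LYP-D3/TZVP in the gas phase (above the reactant as the data set optimised it on its own) was 0.9 kcal/mol too low, which counts as a hit. On the bond from oxygen to hydrogen: the blind forecast of 1.35 Å for O5-H5 at the transition state was 0.01 Å too long, which counts as a hit. On the carbon-carbon bond: the forecast of 2.10 Å for C8-C7 was 0.21 Å too long. On the position of the saddle point: the blind forecast that the transition state would be late does not hold: this is a central transition state.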